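Bonds to be made and broken in `COC(=O)[CH:1]=[N+:4]=[N-:8].NC(=O)[CH:2]=[CH2:5]>>COC(=O)[C@H:1]1[N:4]=[N:8][C@@H:2](C(N)=O)[CH2:5]1`: which are they, and between which labelled atoms?

The step drawn here, read from left to right, is a 1,3-dipolar cycloaddition of a diazo compound to an alkene.

Two bonds form: C1-C5 joins the diazo carbon to the methylene end of the alkene, and N8-C2 joins the outer nitrogen of the diazo group to the other alkene carbon. No pair of atoms bonded on the left comes apart on the right. The drawn double bond C5-C2 drops to a single bond, and the drawn double bond C1-N4 drops to a single bond.

What are the molecules on the left? One is methyl diazoacetate, `COC(=O)[CH:1]=[N+:4]=[N-:8]`: C1 carries one hydrogen, the methyl ester group and the diazo group, with a formal positive charge on N4 and a formal negative charge on N8. The other is acrylamide, `[CH2:5]=[CH:2]C(N)=O`: C2 carries one hydrogen and the carboxamide group, and C5 carries two hydrogens.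

What stands on the right? One molecule, `COC(=O)[C@@H:1]1[CH2:5][C@H:2](C(N)=O)[N:8]=[N:4]1`, with no formal charge on any atom and a five-membered ring of C1, N4, N8, C2 and C5. Inside the ring, N4 and N8 are doubly bonded. The ester group sits on C1 and the carboxamide group on C2, each of these carbons a stereocentre as drawn.

Reaction energies are differences between the separate, relaxed molecules of the two sides; electronic energies in the gas phase are used throughout; the two levels differ in how the energy is computed, not in the structures: the geometries are those of B3LYP-D3(BJ)/def2-SVP.

From B3LYP-D3(BJ)/def2-SVP to B3LYP-D3(BJ)/def2-TZVP this step's reaction energy goes from -29.9 kcal/mol to -23.6 kcal/mol; the shift is +6.3 kcal/mol.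

For this class (719 counted steps), the shift has a median of +4.7 kcal/mol, eight of ten from +3.8 kcal/mol to +6.3 kcal/mol; this step is among those counted and lies at the upper end of that span.

For a further step of this class, the class's rule gives that step's reaction energy at B3LYP-D3(BJ)/def2-TZVP as the one at B3LYP-D3(BJ)/def2-SVP plus 4.7 kcal/mol, usually to within 1.6 kcal/mol, as far as that span reaches from the median; such a margin covers the move from one level to the other and says nothing of the error left at the second.

For this step the rule yields -29.9 kcal/mol plus 4.7 kcal/mol, that is -25.2 kcal/mol; the calculation at B3LYP-D3(BJ)/def2-TZVP has -23.6 kcal/mol, a gap of 1.6 kcal/mol, inside the margin.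

How often such an estimate holds was counted on some computed cases of the class; for further cases it may hold less often.

For steps of this kind the more reliable ωB97M-V/def2-TZVP puts the reaction energy about 11 kcal/mol lower than B3LYP-D3(BJ)/def2-TZVP does, which would make it about -35 kcal/mol for this step.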